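Let us start with what is drawn on the board. One molecule is `O=[N+]([O-])c1ccc([C:2]#[N+:1][O-:7])cc1`. C2 carries the aryl ring, and that ring has a nitro group para to C2. C2 is triple-bonded to N1, N1 has the positive formal charge, and O7 beside it has the negative one. The partner is `Cl[CH:9]=[CH2:8]`. C9 carries the chlorine and one hydrogen, C8 is a bare methylene end, and a double bond joins them.

The three-atom unit ends in C2 and O7, and the alkene ends in C9 and C8. Two ends meet two ends, so two pairings are open. Each closes a ring of five atoms: C2, N1, O7 and the two alkene carbons. C9 carries the chlorine in both drawings, so the labels read across.

The path named substituted carbon at carbon is `O=[N+]([O-])c1ccc([C:2]#[N+:1][O-:7])cc1.Cl[CH:9]=[CH2:8]>>O=[N+]([O-])c1ccc([C:2]2=[N:1][O:7][CH2:8][C@@H:9]2Cl)cc1`. Here C2-C9 forms and O7-C8 forms, and the chlorine ends up on the ring carbon next to C2. The path named substituted carbon at oxygen is `O=[N+]([O-])c1ccc([C:2]#[N+:1][O-:7])cc1.Cl[CH:9]=[CH2:8]>>O=[N+]([O-])c1ccc([C:2]2=[N:1][O:7][C@@H:9](Cl)[CH2:8]2)cc1`. Here C2-C8 forms and O7-C9 forms, and the chlorine ends up on the ring carbon bonded to O7. In both products C8-C9 drops to a single bond and N1-C2 drops to a double bond. The aryl ring stays on C2 in both, and O7 stays bonded to N1.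

What would one expect from the structures alone? The forecaster reasoned that the nitrophenyl ring would make the dipole more electrophilic at C2. The forecaster thought that the alkene's highest occupied orbital would have its larger coefficient at C8 and that this end would pair with the large coefficient at C2. The forecaster judged the pairing of C2 with C9 to be a poorer orbital match. The forecaster expected that the path with the substituted carbon at oxygen would have the lower barrier. The forecaster judged that chlorine would be only a mild donor, and it guessed a size for the gap from that.

How high does each path go? Unless something else is named, an energy here is an electronic energy at ωB97M-V/def2-TZVP on geometries from B3LYP-D3(BJ)/def2-SVP in the gas phase and a barrier is counted from the separated molecules. The blind forecast that the substituted carbon at oxygen path would have the lower barrier holds: the barrier in electronic energy above the separated molecules at ωB97M-V/def2-TZVP//B3LYP-D3(BJ)/def2-SVP in the gas phase on the substituted carbon at carbon path, 15.0 kcal/mol, is higher than that on the substituted carbon at oxygen path, 13.8 kcal/mol. The substituted carbon at oxygen path is favoured over the substituted carbon at carbon path, of the paths computed, and the barrier in electronic energy above the separated molecules at ωB97M-V/def2-TZVP//B3LYP-D3(BJ)/def2-SVP in the gas phase of the substituted carbon at oxygen path lies 1.2 kcal/mol below that of the substituted carbon at carbon path. For the size of that gap, the blind forecast of 3.0 kcal/mol for the gap by which the substituted carbon at oxygen path would lie below the other, both barriers taken in electronic energy above the separated molecules at ωB97M-V/def2-TZVP//B3LYP-D3(BJ)/def2-SVP in the gas phase, came out 1.8 kcal/mol too large, which counts as a hit.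

Now we draw the two saddle points, with the reacting atoms in a ring of five atoms on both paths. One pairing shows lengths of 2.21 Å for C2-C9 and 2.26 Å for O7-C8 at the transition state of the substituted carbon at carbon path. The other shows lengths of 2.19 Å for C2-C8 and 2.42 Å for O7-C9 at the transition state of the substituted carbon at oxygen path.

How far have the new bonds come? The bond orders are of Wiberg's kind, in the IAO basis, at B3LYP-D3(BJ)/def2-SVP. The mean share of their change in bond order that the two forming bonds have made at the transition state of the substituted carbon at carbon path, 29%, and that at the transition state of the substituted carbon at oxygen path, 25%, are about the same. As for where the saddle points sit along the paths, the transition state is early in both paths. How evenly do the two new bonds share that progress? The synchronicity at the transition state of the substituted carbon at carbon path, 0.91, is larger than that at the transition state of the substituted carbon at oxygen path, 0.75.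

We turn to the two ring products, with the chlorine next to C2 on one side and on the carbon bonded to O7 on the other. The reaction energy in electronic energy between the separate, relaxed molecules of the two sides at ωB97M-V/def2-TZVP//B3LYP-D3(BJ)/def2-SVP in the gas phase on the substituted carbon at carbon path, -49.7 kcal/mol, is higher than that on the substituted carbon at oxygen path, -53.8 kcal/mol.

One more reading of the same two saddle points closes the board. The barrier in electronic energy above the separated molecules at B3LYP-D3(BJ)/def2-SVP in the gas phase on the substituted carbon at carbon path, 9.9 kcal/mol, is higher than that on the substituted carbon at oxygen path, 8.8 kcal/mol.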